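One bond has to break in `C[C@H:9]1[CH2:2][C:4](C(F)F)=[N:1]1>>C/[CH:9]=[N:1]/[C:4](C(F)F)=[CH2:2]`, and that is C2-C9, the ring bond between the methylene carbon and the carbon that carries the methyl group. No bond forms between atoms that were apart. The other three changes fall on bonds already in place: C2-C4 rises to a double bond, N1-C9 rises to a double bond, and C4-N1 drops to a single bond.

The starting material `C[C@H:9]1[CH2:2][C:4](C(F)F)=[N:1]1` is a four-membered ring with one nitrogen and three carbons. Its only double bond joins the nitrogen to the ring carbon that carries the difluoromethyl group. C9 bears the methyl group and one hydrogen, and it is the one stereocentre as drawn. The product `[CH2:2]=[C:4](/[N:1]=[CH:9]/C)C(F)F` is an open chain with no ring left and no stereocentre. Reading along it, C2 is a methylene end on C4, C4 keeps the difluoromethyl group, N1 stands between C4 and C9, and C9 keeps its methyl group and its hydrogen. So all four ring atoms stay linked, now in a chain.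

As drawn, from left to right, this step is a four-electron ring opening of a 1-azetine.

Anyone planning to make this chain from the ring wants to know two things: how high the climb is, and how the bond C2-C9 gives way. For the bonds, bond orders are Wiberg bond orders in the IAO basis. For the energies, barriers are counted from the minimum at the reactant end of the path; unless something else is named they are given in electronic energy, in the gas phase, at B3LYP-D3(BJ)/def2-SVP.

Where does the transition state lie? The transition state comes at 37% of the stretch of the path in which the bonds change. Judged by how far the bond changes have come, the transition state is central. And the one bond that must break? C2-C9 reaches half of its change at 40% of the stretch of the path in which the bonds change. Does the path stop anywhere on the way, at some intermediate? The path runs in one stage.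

How high is the top? For the climb to the transition state the calculation finds a barrier in electronic energy above the minimum at the reactant end of the path at B3LYP-D3(BJ)/def2-SVP in the gas phase that comes to 31.9 kcal/mol. Beside it stands a barrier in electronic energy above the minimum at the reactant end of the path at ωB97M-V/def2-TZVP//B3LYP-D3(BJ)/def2-SVP in the gas phase that comes to 34.7 kcal/mol.

What is left of C2-C9 in the part of the stretch beyond the transition state? At 51% of the stretch of the path in which the bonds change the electronic energy at B3LYP-D3(BJ)/def2-SVP in the gas phase is 28.3 kcal/mol above the minimum at the reactant end of the path, with C2-C9 at 2.24 Å (bond order 0.36). C2 and C9 stay the atoms to watch. At 95% of that stretch the energy is 8.8 kcal/mol, with C2-C9 at 2.61 Å (bond order 0.11). The point at 95% of that stretch is not the path's end: its energy stands 17.5 kcal/mol above the minimum at the product end of the path. The calculation gives a reaction energy in electronic energy between the minima at the two ends of the path at B3LYP-D3(BJ)/def2-SVP in the gas phase that comes to -8.7 kcal/mol.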